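A: Begin with what the forecaster could see. It had the drawn structures, the bonds that change, the level and the medium. It had no number of the calculation.

B: Then let us read the structures the same way. What is the starting molecule?

A: It is `[H]/N=[C:4](/[C:7](=N\[H])[C:9](C)=O)[NH2:5]`. C4 carries an imine nitrogen and the amino group N5. C4 is joined to C7, which carries its own imine nitrogen. C7 is joined to the acetyl carbon C9.

B: And the products?

A: They are `C[C:9](=O)[NH2:5]` and `N=[C:4]=[C:7]=N`. The amino group changes its carbon. C9-N5 forms, C4-N5 breaks, and C7-C9 breaks. The two imine carbons stay joined and end in a cumulated chain.

B: C4, N5, C9 and C7, then. Do these four atoms close a ring at the saddle point?

A: Yes, the reacting atoms form a ring of four atoms.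

B: What did the forecaster make of that ring?

A: The forecaster reasoned that a transfer through four centres would give poor orbital overlap. It expected the cumulated product to be costly to build. The forecaster thought that the carbonyl carbon would help by accepting the lone pair of the nitrogen. It expected that help to leave the cost of the ring standing, so the barrier should be large.

B: And where did it place the saddle point on the path?

A: The forecaster expected an energy-consuming step, so the transition state should come late. Both breaking bonds should then be stretched. The forecaster thought that the polar bond from carbon to nitrogen would lengthen readily once the acyl carbon began to bind nitrogen. It expected the bond between the two carbons to be all but severed before the cumulated chain could form, so that bond should be the more stretched of the two.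

B: Now the calculation. Geometry to begin with. Where do the two breaking bonds start?

A: The calculation gives C7-C9 at 1.52 Å at the reactant end of the path and C4-N5 at 1.36 Å.

B: And at the saddle point?

A: There the calculation gives 1.50 Å for C9-N5 and 2.63 Å for C7-C9 and 1.67 Å for C4-N5 at the transition state. The new bond ends as C9-N5 at 1.37 Å at the product end of the path.

B: Lengths are one measure. What do the bond orders tell?

A: A convention is needed here: bond orders are Wiberg bond orders in the IAO basis and charges are IAO charges, at B3LYP-D3(BJ)/def2-SVP. In the calculation, the bond order of C4-N5 at the transition state, 0.64, is larger than that of C7-C9, 0.09. The new bond shows a C9-N5 bond order of 0.87 at the transition state.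

B: How far has each bond gone toward the product?

A: By the calculation, C7-C9 has covered 92% of the way to its product bond order at the transition state, and C9-N5 has covered 70% of the way to its product bond order. For the third bond, C4-N5 has covered 48% of the way to its product bond order. Over the set, on average the three forming and breaking bonds stand at 70% of their change in bond order.

B: What about the bond between the two imine carbons?

A: The calculation gives a C7-C4 bond order of 1.40.

B: Is there an intermediate anywhere on the way?

A: By the calculation, the path runs in one stage. As for the sequence, along the path C7-C9 changes before C4-N5, and along the path C9-N5 changes before C4-N5.

B: Do the charges move with the amino group?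

A: The calculation gives N5 with a charge of -0.48 e at the reactant end of the path and N5 with a charge of -0.31 e at the transition state.

B: Now the energies. How are they counted?

A: In what comes next, energies are given in electronic energy at ωB97M-V/def2-TZVP//B3LYP-D3(BJ)/def2-SVP in the gas phase, unless something else is named, and a barrier is counted from the minimum at the reactant end of the path.

B: How high is the climb?

A: The calculation gives an 89.2 kcal/mol barrier in electronic energy above the minimum at the reactant end of the path at ωB97M-V/def2-TZVP//B3LYP-D3(BJ)/def2-SVP in the gas phase.

B: Do the other two levels give a different height?

A: According to the calculation, the same saddle point gives a barrier in electronic energy above the minimum at the reactant end of the path in the gas phase of 87.6 kcal/mol at B3LYP-D3(BJ)/def2-SVP, 87.7 kcal/mol at M06-2X/def2-TZVP and 89.2 kcal/mol at ωB97M-V/def2-TZVP.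

B: And the products against the reactant?

A: The calculation gives a reaction energy of 42.6 kcal/mol in electronic energy between the minima at the two ends of the path at ωB97M-V/def2-TZVP//B3LYP-D3(BJ)/def2-SVP in the gas phase.

B: Then the verdicts, guess by guess. The barrier?

A: On the height: the blind forecast of 58.0 kcal/mol for the barrier in electronic energy above the minimum at the reactant end of the path at ωB97M-V/def2-TZVP//B3LYP-D3(BJ)/def2-SVP in the gas phase came out 31.2 kcal/mol too low.

B: The place of the saddle point?

A: On the position: the blind forecast that the transition state would be late holds: the saddle point is late.

B: The bond between the two carbons?

A: On its length: the blind forecast of 2.05 Å for C7-C9 at the transition state came out 0.58 Å too short.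

B: And the bond from C4 to the amino nitrogen?

A: On that length: the forecast of 1.90 Å for C4-N5 came out 0.23 Å too long.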